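`C[C:5]1(C)[C:7](=O)[O:1][C@@H:6]1C1OCCO1`

Take the bonds C5-C7 and C6-O1 in this step: `C[C:5]1(C)[C:7](=O)[O:1][C@@H:6]1C1OCCO1>>C[C:5](C)=[CH:6]C1OCCO1.O=[C:7]=[O:1]`. As drawn, from left to right, this step is a loss of carbon dioxide from a beta-lactone ([2+2] cycloreversion to an alkene). What do you have on the left? The reactant holds a four-membered ring of three carbons and one oxygen, and that ring is a lactone. C7 is the carbonyl carbon, bonded to O1 and to C5. C6 is bonded to O1 and to C5. What sits on these atoms? C5 carries two methyl groups. C6 carries one hydrogen and a dioxolane ring, attached through the carbon between its two oxygens, and C6 is drawn as a stereocentre. And on the right? You find two molecules: an alkene and carbon dioxide. Which bonds are gone? C5-C7 and C6-O1 break, and the four-membered ring is open. Which bonds are new? You see that no pair of atoms is newly joined. Instead, C5-C6 rises to a double bond, and O1-C7 rises to a double bond. In the alkene, C5 is the end with the two methyl groups, while C6 is the end with the hydrogen and the dioxolane ring, and it is no longer a stereocentre. Carbon dioxide consists of C7, O1 and the former carbonyl oxygen. Electronic energies in the gas phase are used throughout; reaction energies are differences between the separate, relaxed molecules of the two sides; both levels are run on one set of geometries, from B3LYP-D3(BJ)/def2-SVP. For this step the calculation gives a reaction energy of -8.4 kcal/mol at M06-2X/def2-TZVP and of -7.2 kcal/mol at ωB97M-V/def2-TZVP, a shift of +1.2 kcal/mol. Over 172 counted steps of this class, the shift has a median of +1.9 kcal/mol, eight of ten from +1.2 kcal/mol to +2.3 kcal/mol; this step is among those counted and lies at the lower end of that span. Given a further step of the class, the reaction energy at ωB97M-V/def2-TZVP is estimated as the one at M06-2X/def2-TZVP plus 1.9 kcal/mol, with a margin of 0.7 kcal/mol, as far as that span reaches from the median; such a margin covers the move from one level to the other and says nothing of the error left at the second. This step by the rule: -8.4 kcal/mol plus 1.9 kcal/mol comes to -6.5 kcal/mol, against -7.2 kcal/mol at ωB97M-V/def2-TZVP; the difference, 0.7 kcal/mol, is inside the margin.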